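Take the reactant, `CC(C)(C)[S:5][O:6][CH2:7][C:2]#[C:3]C#N`, and read along its chain. S5 carries a tert-butyl group and is bonded to O6. O6 is bonded to the methylene carbon C7, C7 is joined to C2, and C2 is triple-bonded to C3, which bears the cyano group. Now look at the product, `CC(C)(C)[S@@:5](=[O:6])[C:3](C#N)=[C:2]=[CH2:7]`. What has changed? S5 is now bonded to C3 and has O6 as a doubly bonded oxygen, while C3, C2 and C7 form a chain joined by two double bonds, ending in a methylene end. So C3-S5 forms and C7-O6 breaks. C2-C7 rises to a double bond, and so does O6-S5. At the transition state, the reacting atoms form a ring of five atoms.

As drawn, from left to right, this step is a [2,3]-sigmatropic rearrangement of a propargylic sulfenate to an allenyl sulfoxide.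

What is open for you here? How high is the barrier of this step? From where do you count it? And how far does the number move when you change the level or the medium?

We need a convention before we quote any energy. The setting, unless another is named: electronic energy, ωB97M-V/def2-TZVP//B3LYP-D3(BJ)/def2-SVP, the gas phase, with a barrier measured from the reactant at its lowest located minimum.

So how high is it? The calculation puts the step at a barrier of 19.3 kcal/mol at ωB97M-V/def2-TZVP//B3LYP-D3(BJ)/def2-SVP in the gas phase, in electronic energy, above the reactant at its lowest located minimum.

From where else can you count? Here one molecule rearranges, so the question of separated partners falls away. The path has a starting point of its own, and from there you get a barrier of 19.3 kcal/mol at ωB97M-V/def2-TZVP//B3LYP-D3(BJ)/def2-SVP in the gas phase, in electronic energy, above the minimum at the reactant end of the path.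

Now keep the geometries and change the level. What becomes of the number? The barrier in electronic energy above the reactant at its lowest located minimum in the gas phase, always with the saddle point and the minima on both sides as optimised at B3LYP-D3(BJ)/def2-SVP, comes to 19.3 kcal/mol at B3LYP-D3(BJ)/def2-SVP, 22.2 kcal/mol at ωB97X-D/6-311+G(d,p), 19.1 kcal/mol at ωB97X-D/def2-TZVP and 19.3 kcal/mol at ωB97M-V/def2-TZVP.

What does each of the two other levels do to the value from the geometry's own level? Take them one at a time. In electronic energy in the gas phase, the change from B3LYP-D3(BJ)/def2-SVP to ωB97X-D/6-311+G(d,p)//B3LYP-D3(BJ)/def2-SVP raises the barrier, counted from the reactant at its lowest located minimum, by 2.9 kcal/mol. Now the second one. In electronic energy in the gas phase, the change from B3LYP-D3(BJ)/def2-SVP to ωB97X-D/def2-TZVP//B3LYP-D3(BJ)/def2-SVP moves the barrier, counted from the reactant at its lowest located minimum, by 0.2 kcal/mol: the two values count as about the same.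

Last comes the medium. What happens when a continuum replaces the empty surroundings? Start with acetonitrile. At B3LYP-D3(BJ)/def2-SVP, in electronic energy, a conductor-like polarizable continuum model of acetonitrile in place of the gas phase moves the barrier, counted from the reactant at its lowest located minimum, by 0.6 kcal/mol: the two values count as about the same. Its second model comes next. At B3LYP-D3(BJ)/def2-SVP, in electronic energy, the SMD (solvation model based on density) continuum model of acetonitrile in place of the gas phase moves the barrier, counted from the reactant at its lowest located minimum, by 0.3 kcal/mol: the two values count as about the same. Now turn to toluene. At B3LYP-D3(BJ)/def2-SVP, in electronic energy, a conductor-like polarizable continuum model of toluene in place of the gas phase moves the barrier, counted from the reactant at its lowest located minimum, by 0.4 kcal/mol: the two values count as about the same. And its second model? At B3LYP-D3(BJ)/def2-SVP, in electronic energy, the SMD (solvation model based on density) continuum model of toluene in place of the gas phase moves the barrier, counted from the reactant at its lowest located minimum, by 0.3 kcal/mol: the two values count as about the same.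

Where does the step lead? The step shows a 5.8 kcal/mol reaction energy at B3LYP-D3(BJ)/def2-SVP in the gas phase, in electronic energy, between the minima at the two ends of the path. The calculation also returns a -3.7 kcal/mol reaction energy at ωB97M-V/def2-TZVP//B3LYP-D3(BJ)/def2-SVP in the gas phase, in electronic energy, between the minima at the two ends of the path.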